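Two aryl groups flank the reacting atoms in `Cc1ccc(/[N:4]=[CH:8]/[O:9][c:3]2ccccc2)cc1>>Cc1ccc([N:4]([CH:8]=[O:9])[c:3]2ccccc2)cc1`. On the left, N4 carries a phenyl ring with a methyl group para to it and is drawn with a double bond to C8. C8 bears one hydrogen and a single bond to O9, and O9 carries an unsubstituted phenyl ring through its carbon C3. N4 and O9 are both bonded to C8, so the phenyl ring has to move between two atoms that flank one carbon. On the right, C3 is bonded to N4, which now holds both aryl rings and C8, while O9 is bonded to C8 alone as the oxygen of a formyl group. Left and right hold the same atoms, so nothing enters or leaves. Both rings are six-membered and stay intact as drawn. Read off the drawing, C3-N4 forms and C3-O9 breaks. C8-N4 drops to a single bond, and O9-C8 rises to a double bond. The step drawn here, read from left to right, is a Chapman rearrangement.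

From the structures alone, one would expect N4 to attack C3 with its lone pair and O9 to depart from the same carbon. The forecaster reasoned that the bare phenyl ring would leave C3 a poor electrophile. It thought that the methyl-bearing ring would delocalize the lone pair on N4 and weaken its attack. The tight arrangement of N4, C8, O9 and C3 should add further cost. Each of these costs should add to the barrier. The forecaster reasoned that C3 could not carry an anionic intermediate without activating groups; it expected one concerted transition state for the whole step. The forecaster judged that attack at C3 would lead the way, with C3-N4 forming ahead of the loss of C3-O9. The forecaster pictured a central transition state, with the forming bond advanced and the breaking bond stretched but still present.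

The path itself can now be followed from the reactant end, through its highest point, toward the product end. Two matters deserve attention on the way: where the top of the climb lies, and how the two bonds at C3 move relative to one another. Some terms come in here. Unless something else is named, an energy here is an electronic energy at B3LYP-D3(BJ)/def2-SVP in the gas phase, and a barrier is counted from the minimum at the reactant end of the path. Bond orders are Wiberg bond orders in the IAO basis.

How many stages does the path have? The blind forecast that the path would run in one stage holds: the path has a single stage. Where, then, does the top of the climb lie? The transition state comes at 46% of the stretch of the path in which the bonds change. At that point the eye goes to the two bonds at C3: at 46% of the stretch of the path in which the bonds change the electronic energy at B3LYP-D3(BJ)/def2-SVP in the gas phase is 44.5 kcal/mol above the minimum at the reactant end of the path, with C3-N4 at 1.92 Å (bond order 0.46), C3-O9 at 1.81 Å (0.50).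

How high is that top? The computed climb comes out as a 44.5 kcal/mol barrier in electronic energy above the minimum at the reactant end of the path at B3LYP-D3(BJ)/def2-SVP in the gas phase. Beside it stands a 45.0 kcal/mol barrier in electronic energy above the minimum at the reactant end of the path at ωB97M-V/def2-TZVP//B3LYP-D3(BJ)/def2-SVP in the gas phase. For the height of the climb, the blind forecast of 38.0 kcal/mol for the barrier in electronic energy above the minimum at the reactant end of the path at B3LYP-D3(BJ)/def2-SVP in the gas phase was 6.5 kcal/mol too low. The position of the transition state is the next matter. The blind forecast that the transition state would be central holds: judged by how far the bond changes have come, the transition state is central.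

Now the two bonds at C3 side by side. Do they change together or one after the other? C3-N4 reaches half of its change at 49% of the stretch of the path in which the bonds change, and C3-O9 reaches half of its change at 46% of that stretch. C3-O9 and C3-N4 are about equally far along at the transition state. Regarding their sequence, the blind forecast that C3-N4 would change before C3-O9 along the path stays open: the calculation does not settle it.

Past the top of the climb, the reading continues toward the product end. Further along, the same two bonds at C3 are the ones to read, with the energy beside them. At 76% of the stretch of the path in which the bonds change the electronic energy at B3LYP-D3(BJ)/def2-SVP in the gas phase is 23.2 kcal/mol above the minimum at the reactant end of the path, with C3-N4 at 1.65 Å (bond order 0.85), C3-O9 at 2.12 Å (0.11). At 76% of that stretch the path is not yet at its end: the energy there lies 41.2 kcal/mol above the minimum at the product end of the path. The calculation gives a -18.0 kcal/mol reaction energy in electronic energy between the minima at the two ends of the path at B3LYP-D3(BJ)/def2-SVP in the gas phase.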